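The forecaster saw the drawn structures, the bonds that change, the level of theory, the medium and the question asked, and it saw no number from any calculation. The reaction in front of it was this: `C[Si](C)(C)C[C@@H:9]1[CH2:1][C:2](=O)[CH2:8]1>>C[Si](C)(C)C[CH:9]=[CH2:8].O=[C:2]=[CH2:1]`. The reactant is a four-membered ring of C1, C2, C8 and C9. C2 carries the carbonyl oxygen, and C9 carries a trimethylsilylmethyl group. C1 and C8 are ring methylene carbons, one on each side of C2. The drawn change takes the ring apart at C1-C9 and C8-C2, two bonds on opposite sides of the ring. C2 and C1 leave as the ketene, with C2 still holding the oxygen, while C9 and C8 leave as the alkene that bears the silyl side chain. The step drawn here, read from left to right, is a [2+2] cycloreversion of a cyclobutanone to a ketene and an alkene.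

The forecaster reasoned that the two ring bonds would break to very different extents at the transition state. It reasoned that C1-C9 between the two saturated carbons would be the weaker bond and would stretch far ahead of the other. The forecaster expected C8-C2 to stay partly bonded since the carbonyl carbon and oxygen should absorb electron density. The forecaster argued that the silicon atom beta to C9 would stabilise positive charge building there. It expected this help to bring the barrier down from that of a cyclobutanone without the substituent. The forecaster thought the reaction endothermic because two pi bonds would replace two sigma bonds and the ketene would be a high-energy product. It concluded that the transition state should lie late, on the product side. The forecaster pictured C1-C9 as essentially broken there, and it expected C8-C2 to be stretched only modestly. From all this it would name one figure for the barrier and one length for each breaking bond.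

Now the calculation, beginning with the ring itself. The optimised ring has C1-C9 measuring 1.56 Å at the reactant end of the path and C8-C2 measuring 1.53 Å. Next comes C1-C9 measuring 2.65 Å at the transition state. The forecast of 2.48 Å for C1-C9 was 0.17 Å too short. At the carbonyl side of the ring stands C8-C2 measuring 1.69 Å. The forecast of 1.86 Å for C8-C2 was 0.17 Å too long.

By bond order is meant the Wiberg bond order in the IAO basis, by charge the IAO charge, at B3LYP-D3(BJ)/def2-SVP. In those terms the two breaking bonds show C1-C9 with a bond order of 0.24 at the transition state and C8-C2 with a bond order of 0.68. The bonds headed for the ketene and the alkene show C1-C2 with a bond order of 1.44 and C9-C8 with a bond order of 1.24. How far have the breaking bonds come? C1-C9 has covered 76% of the way to its product bond order, and C8-C2 has covered 29% of the way to its product bond order. The two breaking bonds have made 53% of their change in bond order on average. The blind forecast that the transition state would be late does not hold: the transition state is central. Along the path the bonds change in one stage. The motion across the saddle point comes with a single imaginary frequency of 196i cm-1. C1-C9 makes up 49% of the stretching of the two breaking bonds in the imaginary mode, and C8-C2 makes up 51% of the stretching of the two breaking bonds in the imaginary mode.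

Last comes the energy. What follows is free energy (low modes after Grimme, 1 atm) at ωB97M-V/def2-TZVP on geometries from B3LYP-D3(BJ)/def2-SVP in the gas phase wherever nothing else is named, with each barrier counted from the reactant at its lowest located minimum. The calculation arrives at a reaction energy in free energy (low modes after Grimme, 1 atm) between the separate, relaxed molecules of the two sides at ωB97M-V/def2-TZVP//B3LYP-D3(BJ)/def2-SVP in the gas phase that comes to 7.9 kcal/mol. The climb to the saddle point comes out as a 46.0 kcal/mol barrier in free energy (low modes after Grimme, 1 atm) above the reactant at its lowest located minimum at ωB97M-V/def2-TZVP//B3LYP-D3(BJ)/def2-SVP in the gas phase. The blind forecast of 48.0 kcal/mol for the barrier in free energy (low modes after Grimme, 1 atm) above the reactant at its lowest located minimum at ωB97M-V/def2-TZVP//B3LYP-D3(BJ)/def2-SVP in the gas phase was 2.0 kcal/mol too high, which counts as a hit.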